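`C[C:3]#[N+:1][S-:8].CCO[CH:2]=[C:9](C)C`

The bonds to make are C3-C9 and S8-C2, and the bonds to lose order are C3-N1 and C9-C2: `C[C:3]#[N+:1][S-:8].CCO[CH:2]=[C:9](C)C>>CCO[C@@H:2]1[S:8][N:1]=[C:3](C)[C:9]1(C)C`. The step drawn here, read from left to right, is a 1,3-dipolar cycloaddition of a nitrile sulfide to an alkene. On the left stands the nitrile sulfide `C[C:3]#[N+:1][S-:8]`, a short chain of methyl group, C3, N1 and S8, with a triple bond between C3 and N1, a formal positive charge on N1 and a formal negative charge on S8. Its partner is the enol ether `CCO[CH:2]=[C:9](C)C`. One alkene carbon, C2, carries an ethoxy group through its oxygen, plus one hydrogen; the other, C9, carries two methyl groups and no hydrogen. On the right stands one neutral molecule, `CCO[C@@H:2]1[S:8][N:1]=[C:3](C)[C:9]1(C)C`, with a five-membered ring of one sulfur, one nitrogen and three carbons. The new C3-C9 bond joins the nitrile carbon to the carbon with the two methyl groups, and the new S8-C2 bond joins sulfur to the carbon with the ethoxy group. C3-N1 drops to a double bond, and C9-C2 drops to a single bond. C2 now has oxygen, sulfur, carbon and hydrogen on it and is drawn with one defined configuration. C9 now has four carbons on it. Each reaction energy is taken between the separate, relaxed molecules of the two sides; one set of geometries, optimised at B3LYP-D3(BJ)/def2-SVP, serves both levels; electronic energies in the gas phase are used throughout. For this step the calculation gives a reaction energy of -41.8 kcal/mol at B3LYP-D3(BJ)/def2-SVP and of -38.7 kcal/mol at B3LYP-D3(BJ)/def2-TZVP: the reaction energy shifts by +3.1 kcal/mol. In this class, with 792 steps counted, the shift has a median of +3.6 kcal/mol, eight of ten from +2.7 kcal/mol to +4.7 kcal/mol; this step, one of those counted, lies inside that span. On a further step of the class, the class's rule gives its reaction energy at B3LYP-D3(BJ)/def2-TZVP as the one at B3LYP-D3(BJ)/def2-SVP plus 3.6 kcal/mol, with a margin of 1.1 kcal/mol, that span's farthest reach from its median; the margin tells how well the one level can stand in for the other in this class, not how accurate either is. Worked on this step, -41.8 kcal/mol plus 3.6 kcal/mol makes -38.2 kcal/mol; the calculation at B3LYP-D3(BJ)/def2-TZVP has -38.7 kcal/mol; 0.5 kcal/mol apart, inside the margin. With the geometries unchanged, a better level, ωB97M-V/def2-TZVP, gives this step a reaction energy of -50.2 kcal/mol.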